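`[BH3-:4][NH3+:3].COc1cccc([C:9](C(F)(F)F)=[O:2])c1`

Which bonds change in this step, and what does its barrier come to in two kinds of calculation? The boron atom B4 of `[BH3-:4][NH3+:3]` bears three hydrogens, H4 among them, and the neighbouring nitrogen N3 bears three hydrogens, H3 among them; B4 carries a formal negative charge, N3 a formal positive charge, and a single bond joins the two. The carbonyl carbon C9 of `COc1cccc([C:9](C(F)(F)F)=[O:2])c1` bears the double bond to O2, a trifluoromethyl group and a six-membered benzene ring, and that ring has a methoxy group in the meta position to C9. Neither C9 nor O2 bears a hydrogen. The reaction as drawn is `[BH3-:4][NH3+:3].COc1cccc([C:9](C(F)(F)F)=[O:2])c1>>[BH2:4][NH2:3].COc1cccc([C@@H:9](C(F)(F)F)[OH:2])c1`. The step drawn here, read from left to right, is a transfer of two hydrogens from an amine borane to a carbonyl group. One hydrogen comes from each atom of the boron-nitrogen pair, and each goes to a different atom of the carbonyl group. H4 passes from boron to carbon: B4-H4 breaks and H4-C9 forms. H3 passes from nitrogen to oxygen: H3-N3 breaks and H3-O2 forms. C9-O2 drops to a single bond. B4-N3 is drawn as a single bond on both sides of the arrow. New in `COc1cccc([C@@H:9](C(F)(F)F)[OH:2])c1` is a stereocentre at C9, drawn as one configuration, and a hydroxyl group at O2. In `[BH2:4][NH2:3]`, B4 and N3 each bear two hydrogens and no formal charge. Geometries from B3LYP-D3(BJ)/def2-SVP; on them electronic energies in the gas phase, barriers from the complex of the two partners. Counted from the separated molecules this step's barrier at M06-2X/def2-TZVP is 1.3 kcal/mol: the two first bind to a complex 8.7 kcal/mol below them, and it is from that complex that the climb to the saddle point starts; so the barriers here count from it. +1.8 kcal/mol: by so much this step's barrier moves from M06-2X/def2-TZVP, 10.0 kcal/mol, to ωB97M-V/def2-TZVP, 11.8 kcal/mol. Its class, 155 steps computed alike, has a median of +2.3 kcal/mol for that change, with eight of ten from +1.7 kcal/mol to +2.9 kcal/mol: this step lies inside that span. A next step of this class computed alike: its barrier at M06-2X/def2-TZVP plus the class's median, give or take 0.6 kcal/mol, is what to expect at ωB97M-V/def2-TZVP: it held in eight of ten or more of these steps. For this step too the sum came within the allowance: 12.3 kcal/mol, 0.5 kcal/mol from its barrier at ωB97M-V/def2-TZVP; taken as it is, the barrier at M06-2X/def2-TZVP misses that at ωB97M-V/def2-TZVP by 1.8 kcal/mol; this step is one of the 155 steps counted.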